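Given `C1CCCCC1c1ccc(cc1)NCc1cccc(C)[c:2]1[O-:5].[CH3:4][Br:1]>>c1ccc(CNc2ccc(cc2)C2CCCCC2)[c:2]([O:5][CH3:4])c1C.[Br-:1]`, the forecaster thought of a single backside attack of O5 on C4. As drawn, the step is a displacement of halide from an alkyl halide by an aryloxide. As drawn, the substrate carries its negative charge on O5, which is bonded to the ring carbon C2, and C4 is the methyl carbon of the bromomethane, bonded to Br1. O5-C4 forms and C4-Br1 breaks. What has to be known about this step? Three things: the height of its barrier and the lengths of these two bonds at the transition state.

The forecaster reasoned that the charge on O5 would spread into the ring. It concluded that this oxygen would be a weak nucleophile with a genuine intrinsic barrier. The forecaster argued that the amine hydrogen of the side arm would bind to O5 in the reactants and hold back its attack. That contact was thought to weaken at the transition state, so the barrier should go up a little. The forecaster assumed that the free-energy correction would change the barrier little, because the two partners would be associated.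

And the lengths? The forecaster reasoned that the step would be clearly exothermic, since bromide should be a far more stable anion than this phenoxide and a strong carbon-oxygen bond should form. The transition state should therefore be somewhat early but fairly central. The forecaster inferred a stretched carbon-bromine bond and a forming carbon-oxygen bond well above its final length.

Each of these claims needs a number, and each number needs a stated origin. Behind both geometries and energies stands a neural network potential named OrbMol v2. The measure is gas-phase free energy (1 atm, 298 K, low modes treated after Grimme), from the partners' complex, except where stated. Wiberg bond orders and charges come from GFN2-xTB.

How large is the barrier? The calculation finds a 13.1 kcal/mol barrier. The blind guess of 14.0 kcal/mol for the barrier lies 0.9 kcal/mol over the calculated value. One starting conformer lies behind the barrier.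

How much bonding does each changing bond have in the saddle-point structure? The optimised geometry shows a bond order of 0.34 for O5-C4 in the transition structure and a bond order of 0.54 for C4-Br1. What about the link between the ring and the attacking oxygen? Here the same geometry has a bond order of 1.26 for C2-O5. And how is the charge shared between the partners? The substrate has given up charge at the transition state, and the bromomethane has taken up charge at the transition state.

Now the distances, beginning with the bond that forms. How far is O5 from C4? The computed structures have O5-C4 measuring 1.45 Å at the path's product end and O5-C4 at 2.02 Å at the transition state. The guess of 2.03 Å for O5-C4 is 0.01 Å longer than the calculated value.

The remaining question concerns the bond that breaks: how far is Br1 from C4? The optimised structures give a C4-Br1 length of 1.96 Å at the reactant end of the path and C4-Br1 at 2.37 Å at the saddle. The guess of 2.29 Å for C4-Br1 is 0.08 Å shorter than the calculated value. The potential was trained to match ωB97M-V in def2-TZVPD.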